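`[Pd+:6]([c:5]1cccc(C(=O)c2cc(C)ccc2OCc2nnco2)c1)(<-[P:2](C(C)C)(C(C)C)C(C)C)<-[OH:1][B-:4](O)(O)[c:3]1cccs1`

A: Both aryl groups are in view: the ketone-bearing ring sits on Pd6 through C5, and the thienyl ring sits on B4 through C3.

B: Here is the step. `[Pd+:6]([c:5]1cccc(C(=O)c2cc(C)ccc2OCc2nnco2)c1)(<-[P:2](C(C)C)(C(C)C)C(C)C)<-[OH:1][B-:4](O)(O)[c:3]1cccs1>>[Pd:6]([c:5]1cccc(C(=O)c2cc(C)ccc2OCc2nnco2)c1)(<-[P:2](C(C)C)(C(C)C)C(C)C)([c:3]1cccs1)<-[OH:1][B:4](O)O`

A: Pd6 also holds P2 and O1, and O1 links it to B4, which carries hydroxyl groups as well.

B: What happens here is a transmetalation, in which an aryl group moves from boron to palladium. The phosphine is triisopropylphosphine, bound through P2. C3 leaves B4 for Pd6.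

A: The forecaster saw only the drawing and read the start as a tricoordinate cationic palladium, its site opposite P2 nearly empty, ready for C3 to swing in with no ligand leaving. It weighed the strained ring of Pd6, O1, B4 and C3 against an electron-rich thiophene that should donate readily to the electrophilic metal. It took the bond from C3 to B4 to be already long and polarised, hence a low barrier, part of it paid for tilting the ring and losing contacts in the starting minimum, with the remote ketone and oxadiazole arms doing little. At the saddle it pictured C3 bridging the two centres, its ring roughly perpendicular to the coordination plane, the new bond well formed and the old one stretched, which made the saddle fairly early to central. For the product it reckoned that neutral planar boron and a strong carbon bond to the metal should pay well, while C3 opposite the phosphine and a weak boric acid donor opposite C5 should keep the exothermicity moderate.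

B: Now the calculation. Barriers are gas-phase electronic energies above the starting form. The neural network potential OrbMol v2 was trained to reproduce ωB97M-V/def2-TZVPD; only one starting conformer was followed.

A: What did the path give?

B: The path holds a climb of 8.1 kcal/mol to the saddle point and 17.8 kcal/mol for the reverse step. The forecast of 11.0 kcal/mol for the barrier was 2.9 kcal/mol too high. The second minimum sits 9.7 kcal/mol below the first. The guess for end minus start, -13.0 kcal/mol, lay 3.3 kcal/mol too low.

A: And the forming bond?

B: Pd6-C3 is 2.35 Å at the outset, 2.11 Å at the top and 2.03 Å at the finish. On the forming bond at the saddle point the forecaster said 2.25 Å, which is 0.14 Å too long.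

A: The breaking bond?

B: C3-B4 is 1.65 Å at the outset and 2.03 Å at the top. The forecast of 1.80 Å for the breaking bond at the saddle point was 0.23 Å too short.

A: What happens at boron?

B: B4-O1 is 1.56 Å at the outset, 1.48 Å at the top and 1.40 Å at the finish. The total of the angles between the oxygens at B4 goes from 330° at the outset to 345° at the top and to 360° at the finish.

A: And the other contacts to the metal?

B: Pd6-O1 is 2.15 Å at the outset and 2.19 Å at the top. Pd6-P2 reads 2.33 Å at the top, against 2.26 Å at the outset and 2.38 Å at the finish.

A: How do the groups stand round the metal?

B: Around Pd6, C3 faces P2 and O1 faces C5 at the top. At the top the angle P2-Pd6-C3 is 169°, at the finish 179°. The other arrangement of the groups round palladium was not computed.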